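Follow the addition of the sulfine `N#CC/C=[S+]/[O-]` to the alkyne `COC(=O)C#CC(F)(F)F` from the reactant end of the path to the product end, and state where the transition state lies, how high it stands and how the new bonds change.

The reaction as drawn is `N#CC/[CH:1]=[S+:2]/[O-:9].COC(=O)[C:4]#[C:3]C(F)(F)F>>COC(=O)[C:4]1=[C:3](C(F)(F)F)[C@H:1](CC#N)[S:2][O:9]1`.

At the reactant end, the sulfine has C1 joined to S2 by a double bond, and S2 is bound to O9. S2 bears a formal positive charge and O9 a formal negative charge. C1 carries one hydrogen and a methylene group that ends in the cyano group. The alkyne has a triple bond between C3 and C4; C3 bears the trifluoromethyl group and C4 bears the ester group.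

The step drawn here, read from left to right, is a 1,3-dipolar cycloaddition of a sulfine (a thiocarbonyl oxide) to an alkyne.

The labels pair the ends of the sulfine unit, C1 and O9, with the alkyne carbons C3 and C4 in that order. Two bonds form, C1-C3 and O9-C4, so a ring of five atoms closes: C1, C3, C4, O9 and S2. C1-S2 drops to a single bond, and C3-C4 drops to a double bond. In the drawn product, C3 and C4 keep their trifluoromethyl and ester groups, S2 and O9 stay bound to each other in the ring, and neither of them carries a formal charge. C1 keeps its hydrogen and its methylene group and is a stereocentre as drawn.

The level is B3LYP-D3(BJ)/def2-SVP in the gas phase and the energies are given in electronic energy, unless something else is named; a barrier is counted from the complex of the two partners. By bond order is meant the Wiberg bond order in the IAO basis, by charge the IAO charge.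

The atoms to watch along the path are C1 and C3, and O9 and C4. 26% into the stretch of the path in which the bonds change, the electronic energy at B3LYP-D3(BJ)/def2-SVP in the gas phase stands at 12.7 kcal/mol above the complex of the two partners; C1-C3 is 2.41 Å long (bond order 0.17), O9-C4 is 2.34 Å long (0.14).

Where does the transition state lie? The transition state comes at 40% of the stretch of the path in which the bonds change, and judged by how far the bond changes have come, the transition state is early.

How high does it stand? The path has a barrier in electronic energy above the complex of the two partners at B3LYP-D3(BJ)/def2-SVP in the gas phase that comes to 14.7 kcal/mol. Beside it stands a barrier in electronic energy above the complex of the two partners at ωB97M-V/def2-TZVP//B3LYP-D3(BJ)/def2-SVP in the gas phase that comes to 21.4 kcal/mol.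

How many stages does the path have? The path has a single stage.

Do the two new bonds change together or one after the other? C1-C3 reaches half of its change at 49% of the stretch of the path in which the bonds change, and O9-C4 reaches half of its change at 59% of that stretch.

The atom pairs to read once more are C1 and C3, and O9 and C4. 75% into the stretch of the path in which the bonds change, the electronic energy at B3LYP-D3(BJ)/def2-SVP in the gas phase stands at 12.8 kcal/mol below the complex of the two partners; C1-C3 is 1.75 Å long (bond order 0.87), O9-C4 is 1.67 Å long (0.83).

The point at 75% of that stretch is not the path's end: its energy stands 49.7 kcal/mol above the minimum at the product end of the path. The calculation finds a -62.5 kcal/mol reaction energy in electronic energy between the minima at the two ends of the path at B3LYP-D3(BJ)/def2-SVP in the gas phase. A basis as small as def2-SVP describes oxidised sulfur poorly. This step's reaction energy is better taken from ωB97M-V/def2-TZVP, which on the same geometries gives -54.3 kcal/mol.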